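What does the saddle point of this step look like, and what does it cost? The step as drawn: `c1cc(ccc1/N=C/c1[c:8]([O-:1])c(C)ccc1)S(=O)(N)=O.CNC([CH2:9][Cl:3])=O>>c1c([c:8](c(C)cc1)[O:1][CH2:9]C(=O)NC)/C=N/c1ccc(S(=O)(N)=O)cc1.[Cl-:3]`.

Read the left side first. The substrate carries its negative charge on O1, and O1 sits on ring carbon C8. The two ring carbons next to C8 hold a methyl group and the imine carbon. In the chloroacetamide, C9 is a methylene group between the amide carbonyl carbon and Cl3. On the right side O1 is bonded to C9 and chloride stands alone. As drawn, the step is a displacement of halide from an alkyl halide by an aryloxide. So O1-C9 forms and C9-Cl3 breaks. Two questions are open: how long are these two bonds at the transition state, and which partner gives up electrons?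

My baseline for the bond that breaks is C9-Cl3 measuring 1.79 Å at the start of the path. The saddle point shows O1-C9 at 1.96 Å and C9-Cl3 at 2.29 Å at the saddle point. For the new bond, the reference is O1-C9 measuring 1.44 Å at the path's product end.

Note for later: charges and Wiberg bond orders were computed with GFN2-xTB. And the bond orders in that picture? The two drawn bonds come out with a bond order of 0.37 for O1-C9 at the transition state and a bond order of 0.42 for C9-Cl3. Then there is the bond to the ring: C8-O1 is drawn single on both sides. The computation yields a bond order of 1.29 for C8-O1.

Which partner gives up electrons, then? The substrate has given up charge at the transition state, and the chloroacetamide has taken up charge at the saddle point.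

Now the cost. The coordinates and energies stem from OrbMol v2, which is a neural network potential. Values are gas-phase free energy (low modes treated after Grimme, 298 K, 1 atm), counted from the isolated molecules, where nothing else is named. How high is the step? The step has a barrier that comes to 21.7 kcal/mol. And what separates the two sides? The calculation puts a 16.5 kcal/mol reaction energy between the separate, relaxed molecules of both sides. A single initial conformer stands behind the barrier. The potential stands in for ωB97M-V with def2-TZVPD. The uphill reaction energy belongs to the gas phase, where nothing solvates the small halide ion; in a polar solvent such an alkylation as a rule runs downhill.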